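A: Bonds to make and break in `CO[C:3]1=[C:2](OC)[C@@H:9](COC(C)=O)[C:4]1=O>>CO[C:3](/[C:2](OC)=[CH:9]\COC(C)=O)=[C:4]=O`: C4-C9 breaks, and no new bond joins atoms that were apart.

B: So nothing forms. Is that single break the whole change?

A: One break, plus three changes of order. C4-C3 rises to a double bond, C2-C9 rises to a double bond, and C3-C2 drops to a single bond.

B: Walk me through the reactant. What is the ring?

A: Four carbons, C2, C3, C4 and C9, make a four-membered ring, a cyclobutenone. C4 is the carbonyl carbon. C3 and C2 carry the ring double bond, and each bears a methoxy group. C9 is the one saturated ring carbon; it holds a hydrogen and a methylene that carries the acetate.

B: And C4 keeps its oxygen?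

A: Yes. C4 keeps its double bond to oxygen and takes on a second double bond, to C3, and that makes it the central carbon of a ketene.

B: What becomes of C9?

A: It is a stereocentre in the drawn reactant. In the product it is an alkene carbon with one hydrogen, double-bonded to C2, and the stereocentre is gone.

B: Does the drawn product fix a geometry at that double bond?

A: It does. C3 and the methylene on C9 stand on one side of the C2-C9 double bond; the methoxy group on C2 and the hydrogen on C9 stand on the other.

B: And the substituents?

A: The two methoxy groups stay on C3 and C2, the acetate stays on its methylene, and none of their bonds changes as drawn. The product is an open chain, C4, C3, C2, C9, with a single bond between C3 and C2.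

B: One step from ring to chain, then. How high is it?

A: Energies are electronic, at B3LYP-D3(BJ)/def2-SVP; the barrier is counted from the minimum at the reactant end of the path; each number in a solvent rests on single points at the gas-phase geometries and is set against the gas phase; 0.5 kcal/mol or less counts as about the same.

B: The ring opening has a barrier of 26.2 kcal/mol in the gas phase.

A: Acetonitrile raises the barrier by 1.5 kcal/mol in the conductor-like model and raises it by 1.8 kcal/mol in SMD.

B: Toluene raises the barrier by 0.9 kcal/mol in the conductor-like model and raises it by 1.2 kcal/mol in SMD.

A: Of the two solvents in the conductor-like model, acetonitrile gives the higher barrier, by 0.6 kcal/mol.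

B: By charge is meant the IAO charge.

A: The labelled atoms as drawn are C2, C3, C4 and C9, and the bonds changing at them are C4-C9, which breaks, C4-C3 and C2-C9, which rise to double bonds, and C3-C2, which drops to a single bond.

B: At the transition state the labelled atoms bear 0.16 e more charge, signs aside, than at the reactant end of the path.

A: Of every 100 of the 2,962 steps computed alike whose labelled atoms bear over 0.10 e more charge, signs aside, at the transition state, acetonitrile in the conductor-like model lowers the barrier in 71, leaves it about the same in 20 and raises it in 9: this step is one of the 9 with the higher barrier; in SMD acetonitrile raises this step's barrier.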